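`[NH2:8][c:2]1c(c(n(C)[c:10](=[O:3])[n:4]1-[c:7]1[c:9](c(C)cc[cH:5]1)[CH3:6])=O)NC(c1c2c(c(C)c(c1C)O)CC(C)(C)O2)=O`

How high is the barrier to carrying the benzene ring on N4-C7 through the plane of its neighbour? Start with the drawing: `[NH2:8][c:2]1c(c(n(C)[c:10](=[O:3])[n:4]1-[c:7]1[c:9](c(C)cc[cH:5]1)[CH3:6])=O)NC(c1c2c(c(C)c(c1C)O)CC(C)(C)O2)=O`. The neural network potential OrbMol v2 provided both energies and geometries. The core is a pyrimidine ring with N4 in it, a methyl group on its other nitrogen, and a carbonyl on each side of that methylated nitrogen. C7 belongs to a benzene ring carrying a pair of methyl groups, one on C9 and one on the carbon beside it. On the carbon next to C2, an amide leads out to a fused ring system with a hydroxyl group, two aromatic methyl groups and a ring oxygen beside a carbon with a pair of methyl groups. That whole arm lies away from N4. No bond forms or breaks: this is a rotation around the bond linking two aromatic rings, by way of the flat form. Around N4-C7, C2 bears an amino group, C10 bears a carbonyl oxygen, C9 bears a methyl group and C5 bears a hydrogen. In the flat form C2 lines up with C5, and C10 with C9. Only this passage was computed, not the one that brings C2 past C9. The drawing leaves several things open. How far do the rings turn? How near do the passing groups come on each side? Does the bond N4-C7 stretch, and does the angle at N4 give way? Does the finish sit level with the outset? The twist of one ring against the other is about 80° at the outset, 17° at the top and about 85° at the finish. The torsion angle C2-N4-C7-C9 measures -162° at the top. Where C2 passes C5, the nearest approach is N8···H5 at 2.22 Å. Where C10 passes C9, O3···H6 closes to 2.32 Å at the top. N4-C7 comes to 1.45 Å at the top, against 1.44 Å at the outset and 1.44 Å at the finish. The angle C2-N4-C7 is 120° at the outset, 118° at the top and 120° at the finish. The measure is gas-phase electronic energy, from the first minimum, unless noted. The passage takes a climb of 30.5 kcal/mol in electronic energy to the saddle point, and it carries a barrier of 31.7 kcal/mol in free energy at 298 K, low modes after Grimme. A single starting conformer underlies the barrier. The end minus the start comes to 0.1 kcal/mol in electronic energy, and the two count as level. In free energy at 298 K, end minus start is -0.5 kcal/mol. The potential stands in for ωB97M-V/def2-TZVPD.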